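`Clc1ccc([C:5](=[CH2:7])[N-:8][N+:9]#[C:1]c2ccccc2)cc1>>Clc1ccc([C:5]2=[N:8][N:9]=[C:1](c3ccccc3)[CH2:7]2)cc1`

`C[C:5](=[CH2:7])[N-:8][N+:9]#[C:1]c1ccccc1>>C[C:5]1=[N:8][N:9]=[C:1](c2ccccc2)[CH2:7]1`

As drawn, from left to right, either reaction is a 1,5-electrocyclisation of an N-vinyl nitrile imine.

The 4-chlorophenyl member and the methyl member share the same chain of five atoms: the methylene carbon C7 is double-bonded to C5, C5 is single-bonded to N8, N8 is single-bonded to N9, and N9 is triple-bonded to C1, which carries a phenyl ring. Each reactant is neutral overall, with a formal negative charge on N8 and a formal positive charge on N9. In both reactions the two ends of the chain join: C1-C7 forms and closes the ring, and the drawing shows no bond that breaks outright. In the same step C5-C7 drops to a single bond and N8-C5 rises to a double bond, while C1-N9, drawn triple in the reactant, is drawn double in the product. Neither nitrogen carries a formal charge in the drawn product. The one group that differs stands on C5: a benzene ring with a chlorine atom opposite the point of attachment in the 4-chlorophenyl member, and a methyl group in the methyl member. C5 is a reacting atom that keeps the same three neighbours while its double bond changes partner, and it stands next to C7, one of the two atoms of the new bond. Each product is a neutral five-membered ring with two adjacent nitrogen atoms and two carbon-nitrogen double bonds. Its ring methylene lies between two carbons, one bearing the phenyl ring and the other bearing the group that differs.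

The zero of both barriers is the reactant at its lowest located minimum; gaps of 1.0 kcal/mol or less are left uncalled; the kind of energy and the level stay the same throughout: electronic energy, at B3LYP-D3(BJ)/def2-SVP; the geometries come from the gas phase for both media.

The 4-chlorophenyl member comes to a barrier of 16.0 kcal/mol in the gas phase, the methyl member to one of 17.1 kcal/mol; between the two lies a gap of 1.1 kcal/mol, the 4-chlorophenyl member being the lower.

In a conductor-like polarizable continuum model of acetonitrile the barrier is 15.9 kcal/mol for the 4-chlorophenyl member and 16.5 kcal/mol for the methyl member: 0.6 kcal/mol apart, and so too close to call.

The 4-chlorophenyl member's barrier moves by -0.1 kcal/mol from the gas phase to the conductor-like model of acetonitrile, the methyl member's by -0.6 kcal/mol; with its sign, as the methyl member's barrier less the 4-chlorophenyl member's, the gap reads +1.1 kcal/mol and then +0.6 kcal/mol: a move of 0.5 kcal/mol.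

Taking the counted pairs of the class together, 86 pairs of 59 reactions, a barrier's move has a median size of 0.5 kcal/mol, a gap's move one of 0.4 kcal/mol, and eight of ten gaps move by no more than 0.7 kcal/mol; where the gap is called in the gas phase, in 41 pairs, the order holds in the conductor-like model of acetonitrile in 29, turns in none and is too close to call in 12; this pair is among those counted.

When a further pair of the class is taken up, the gap in the conductor-like model of acetonitrile is usually found within 0.7 kcal/mol of the gap in the gas phase; a barrier by itself moves by 0.5 kcal/mol in the median, more than a gap (0.4 kcal/mol) but less than twice as far; how true the continuum model is lies outside these numbers.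

For this pair the gap's move is 0.5 kcal/mol: within the 0.7 kcal/mol of eight in ten; the pair's order, called in the gas phase, comes too close to call in the conductor-like model of acetonitrile.

How often such an estimate holds was counted on some computed cases of the class; for further cases it may hold less often.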